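Read `CC(C)(C)[N+:4](=[CH2:6])[O-:8].CO[C:5]#[C:7]C>>CO[C:5]1=[C:7](C)[CH2:6][N:4](C(C)(C)C)[O:8]1` from its reacting atoms outward: N4 carries a tert-butyl group and O8, C6 is a bare methylene end, C5 bears a methoxy group and C7 a methyl group. The step drawn here, read from left to right, is a 1,3-dipolar cycloaddition of a nitrone to an alkyne. Two bonds form, C6-C7 and O8-C5, while C6-N4 drops to a single bond and C5-C7 drops to a double bond. The ring of the product holds five atoms.

What should the structures promise before any energy is known? The forecaster reasoned that the methoxy group would make the alkyne electron-rich. The forecaster judged that this alkyne and a nitrone with an unsubstituted carbon should meet over a relatively low barrier. Polarization from the methoxy group should soften it further. The forecaster expected a strongly downhill step. Two pi bonds should become two new single bonds, and one alkene should remain. The forecaster judged that the product ring should temper this only a little.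

How high is the barrier, then? The setting, unless another is named: electronic energy, ωB97M-V/def2-TZVP//B3LYP-D3(BJ)/def2-SVP, the gas phase, with a barrier measured from the separated molecules. The saddle point stands at a barrier that comes to 12.8 kcal/mol in electronic energy above the separated molecules at ωB97M-V/def2-TZVP//B3LYP-D3(BJ)/def2-SVP in the gas phase. The blind forecast of 13.0 kcal/mol for the barrier in electronic energy above the separated molecules at ωB97M-V/def2-TZVP//B3LYP-D3(BJ)/def2-SVP in the gas phase came out 0.2 kcal/mol too high, which counts as a hit.

What becomes of that number when the kind of energy changes? Zero-point energy is the energy of vibration that every molecule keeps even in its lowest state. Adding it gives a barrier that comes to 14.0 kcal/mol in electronic energy with zero-point energy above the separated molecules at ωB97M-V/def2-TZVP//B3LYP-D3(BJ)/def2-SVP in the gas phase. Enthalpy brings a barrier that comes to 13.5 kcal/mol in enthalpy above the separated molecules at ωB97M-V/def2-TZVP//B3LYP-D3(BJ)/def2-SVP in the gas phase. Free energy brings a barrier that comes to 27.6 kcal/mol in free energy (harmonic, 1 atm) above the separated molecules at ωB97M-V/def2-TZVP//B3LYP-D3(BJ)/def2-SVP in the gas phase. The treatment of low modes gives a barrier that comes to 27.7 kcal/mol in free energy (low modes after Grimme, 1 atm) above the separated molecules at ωB97M-V/def2-TZVP//B3LYP-D3(BJ)/def2-SVP in the gas phase. A change of standard state brings a barrier that comes to 25.7 kcal/mol in free energy (harmonic, 1 M) above the separated molecules at ωB97M-V/def2-TZVP//B3LYP-D3(BJ)/def2-SVP in the gas phase. Both changes at once bring a barrier that comes to 25.8 kcal/mol in free energy (low modes after Grimme, 1 M) above the separated molecules at ωB97M-V/def2-TZVP//B3LYP-D3(BJ)/def2-SVP in the gas phase.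

And when the structures stay while the level changes? Keeping the structures of the saddle point and of the minima on both sides as B3LYP-D3(BJ)/def2-SVP gave them, the barrier in electronic energy above the separated molecules in the gas phase is 7.6 kcal/mol at B3LYP-D3(BJ)/def2-SVP, 12.3 kcal/mol at B3LYP-D3(BJ)/def2-TZVP, 7.0 kcal/mol at PBE0-D3(BJ)/def2-SVP, 13.4 kcal/mol at ωB97X-D/6-311+G(d,p) and 12.8 kcal/mol at ωB97M-V/def2-TZVP. Three comparisons then start from the level of the geometry itself. Set against B3LYP-D3(BJ)/def2-SVP, B3LYP-D3(BJ)/def2-TZVP//B3LYP-D3(BJ)/def2-SVP raises the barrier, counted from the separated molecules, by 4.7 kcal/mol; both barriers are in electronic energy in the gas phase. In the same way, set against B3LYP-D3(BJ)/def2-SVP, PBE0-D3(BJ)/def2-SVP//B3LYP-D3(BJ)/def2-SVP moves the barrier, counted from the separated molecules, by 0.6 kcal/mol: the two values count as about the same; both barriers are in electronic energy in the gas phase. For the third comparison, set against B3LYP-D3(BJ)/def2-SVP, ωB97X-D/6-311+G(d,p)//B3LYP-D3(BJ)/def2-SVP raises the barrier, counted from the separated molecules, by 5.8 kcal/mol; both barriers are in electronic energy in the gas phase.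

Where does the step lead? The path closes with a reaction energy that comes to -51.8 kcal/mol in electronic energy between the minima at the two ends of the path at ωB97M-V/def2-TZVP//B3LYP-D3(BJ)/def2-SVP in the gas phase. The geometry's own level gives a reaction energy that comes to -47.2 kcal/mol in electronic energy between the minima at the two ends of the path at B3LYP-D3(BJ)/def2-SVP in the gas phase. The two sides as separate molecules give a reaction energy that comes to -58.5 kcal/mol in electronic energy between the separate, relaxed molecules of the two sides at ωB97M-V/def2-TZVP//B3LYP-D3(BJ)/def2-SVP in the gas phase. The blind forecast of -39.0 kcal/mol for the reaction energy in electronic energy between the separate, relaxed molecules of the two sides at ωB97M-V/def2-TZVP//B3LYP-D3(BJ)/def2-SVP in the gas phase came out 19.5 kcal/mol too high.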